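Let me take this as a blind problem. The forecaster had the two drawn structures, the list of changing bonds, the level and the medium. It had no length, no bond order, no energy.

The reactant is `C=[C:3](N)[N:9](C)N[C:5](O)=[O:1]`. The product is `C=[C:3](N)[O:1][C:5]1(O)N[N:9]1C`. I read the changes off the drawing. N9-C3 breaks. C3-O1 forms. N9-C5 forms, and a three-membered ring of C5 and two nitrogens appears in the product. C5-O1 drops to a single bond. The reacting atoms N9, C3, O1 and C5 make a ring of four at the saddle point. I commit to that and go to the forecast.

The forecaster reasoned that the product gives up the stabilisation of its carbonyl group and takes on a small ring with two nitrogens. It therefore expected the product to lie well above the reactant. The forecaster argued that moving a vinyl carbon between nitrogen and oxygen should be awkward, and that C3 could not easily carry a full charge. It also thought that ring closure would push C5 toward a tetrahedral shape while the new bonds were still incomplete. From both points it expected a large barrier. The forecaster inferred that a saddle point leading to so high a product should look like that product. It expected N9-C5 to be the shorter of the two forming bonds, since it judged that ring closure onto the carbonyl carbon would be more advanced than the shift of the vinyl group.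

Now the geometry. The saddle point shows 1.46 Å for N9-C5 and 1.94 Å for C3-O1 and 2.10 Å for N9-C3 at the transition state.

Next I want bond orders, and I fix their meaning: bond orders are Wiberg bond orders in the IAO basis and charges are IAO charges, at B3LYP-D3(BJ)/def2-SVP on the data set's geometries. The two forming bonds come out as N9-C5 with a bond order of 0.83 at the transition state and C3-O1 with a bond order of 0.37. The breaking bond appears as N9-C3 with a bond order of 0.31, and the former carbonyl bond as C5-O1 with a bond order of 1.16. On how far each has come: N9-C5 has made 88% of its change in bond order, and C3-O1 has made 39% of its change in bond order. For the breaking bond, N9-C3 has made 72% of its change in bond order. As an average, the three forming and breaking bonds have made 66% of their change in bond order on average. Comparing the two forming bonds: N9-C5 is further along than C3-O1 at the transition state.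

A glance at the charges on the four-membered ring. The calculation gives C5 with a charge of 0.57 e at the transition state and O1 with a charge of -0.58 e. It also gives C3 with a charge of 0.30 e and N9 with a charge of -0.17 e.

Now I need energies, and their convention: barriers are counted from the reactant as the data set optimised it on its own; unless something else is named they are given in electronic energy, in the gas phase, at B3LYP-D3/TZVP. The energies are the RGD1 data set's own, at B3LYP-D3/TZVP; the set assigned the saddle point to this reaction with a trained classifier and reports no path followed from it at a DFT level; bond orders and charges are ours, at B3LYP-D3(BJ)/def2-SVP on the data set's geometries. The calculation gives a 95.6 kcal/mol barrier in electronic energy at B3LYP-D3/TZVP in the gas phase (above the reactant as the data set optimised it on its own). Between the two sides it gives a reaction energy of 48.8 kcal/mol in electronic energy at B3LYP-D3/TZVP in the gas phase (between the molecules of the two sides, each as the data set optimised it on its own). For the way back it gives a reverse barrier of 46.8 kcal/mol in electronic energy at B3LYP-D3/TZVP in the gas phase (above the product as the data set optimised it on its own).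

Now the verdicts, one by one. On the height: the blind forecast of 46.0 kcal/mol for the barrier in electronic energy at B3LYP-D3/TZVP in the gas phase (above the reactant as the data set optimised it on its own) came out 49.6 kcal/mol too low. On the look of the saddle point: the blind forecast that the transition state would be late holds: the transition state is late. On the ring-closing bond: the blind forecast of 1.72 Å for N9-C5 at the transition state came out 0.26 Å too long. On the bond to oxygen: the forecast of 1.95 Å for C3-O1 came out 0.01 Å too long, which counts as a hit.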